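The question is what the barrier of this step is, and how its number depends on the starting point of the count, the level of theory and the medium. On the left of `CC(=O)/[CH:6]=[N+:2](/C)[O-:5].C[C:1](C1CC1)=[CH2:4]>>CC(=O)[C@@H:6]1[N:2](C)[O:5][CH2:4][C@@:1]1(C)C1CC1`, C6 carries an acetyl group and a hydrogen and is doubly bonded to N2. N2 carries a methyl group and O5; it bears the positive formal charge and O5 bears the negative one. C1 carries a methyl group and a cyclopropyl group and is doubly bonded to C4, a methylene end. As drawn, from left to right, this step is a 1,3-dipolar cycloaddition of a nitrone to an alkene. C6-C1 forms, O5-C4 forms, and the ring that closes has five atoms: C6, C1, C4, O5 and N2. C6-N2 drops to a single bond, and C1-C4 drops to a single bond. The transition state is exo, with the acetyl carbonyl group s-trans to the reacting C6-N2 double bond.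

The forecaster reasoned that the extra substitution at C1 would push the barrier up. The cyclopropyl group was thought to stabilize positive character developing at C1 and to offset part of that push. The forecaster reasoned that converting the carbon-carbon and carbon-nitrogen pi bonds into two sigma bonds should be exothermic. The loss of acetyl conjugation with the nitrone and the new quaternary centre at C1 were expected to reduce the gain.

Here the level is ωB97M-V/def2-TZVP//B3LYP-D3(BJ)/def2-SVP in the gas phase, energies are told in electronic energy and a barrier is measured from the separated molecules, save where something else is named. The calculation gives this saddle point a barrier of 16.8 kcal/mol at ωB97M-V/def2-TZVP//B3LYP-D3(BJ)/def2-SVP in the gas phase, in electronic energy, above the separated molecules. The blind forecast of 15.5 kcal/mol for the barrier in electronic energy above the separated molecules at ωB97M-V/def2-TZVP//B3LYP-D3(BJ)/def2-SVP in the gas phase was 1.3 kcal/mol too low, which counts as a hit.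

Now the starting point of the count. The two partners also form a complex, and that minimum is a starting point of its own. From it the saddle point stands at a barrier of 23.7 kcal/mol at ωB97M-V/def2-TZVP//B3LYP-D3(BJ)/def2-SVP in the gas phase, in electronic energy, above the complex of the two partners. The distance between the two zeros can also be stated at the level of the geometries. Counted from the complex of the two partners the barrier in electronic energy at B3LYP-D3(BJ)/def2-SVP in the gas phase is 8.9 kcal/mol higher than counted from the separated molecules. One caution: in a basis of this size each partner borrows the other's basis functions once the two are close, which lowers the complex and the transition state by a few kcal/mol against the separated molecules (basis-set superposition).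

Next comes the level of theory, on unchanged geometries. One set of structures, the saddle point and the minima on both sides as optimised at B3LYP-D3(BJ)/def2-SVP, gives a barrier in electronic energy above the separated molecules in the gas phase of 12.0 kcal/mol at B3LYP-D3(BJ)/def2-SVP, 15.0 kcal/mol at M06-2X/6-311+G(d,p), 12.8 kcal/mol at M06-2X/6-31G(d) and 16.8 kcal/mol at ωB97M-V/def2-TZVP. Two of the other levels are now set beside the level of the geometries. From B3LYP-D3(BJ)/def2-SVP to M06-2X/6-311+G(d,p)//B3LYP-D3(BJ)/def2-SVP the barrier, counted from the separated molecules, rises by 3.0 kcal/mol; both barriers are in electronic energy in the gas phase. From B3LYP-D3(BJ)/def2-SVP to M06-2X/6-31G(d)//B3LYP-D3(BJ)/def2-SVP the barrier, counted from the separated molecules, moves by 0.8 kcal/mol: the two values count as about the same; both barriers are in electronic energy in the gas phase.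

The medium comes last among the settings, with two continuum models for each of two solvents. At B3LYP-D3(BJ)/def2-SVP, in electronic energy, a conductor-like polarizable continuum model of acetonitrile in place of the gas phase raises the barrier, counted from the separated molecules, by 2.7 kcal/mol, and at B3LYP-D3(BJ)/def2-SVP, in electronic energy, the SMD (solvation model based on density) continuum model of acetonitrile in place of the gas phase raises the barrier, counted from the separated molecules, by 3.2 kcal/mol. At B3LYP-D3(BJ)/def2-SVP, in electronic energy, a conductor-like polarizable continuum model of toluene in place of the gas phase raises the barrier, counted from the separated molecules, by 1.5 kcal/mol, and at B3LYP-D3(BJ)/def2-SVP, in electronic energy, the SMD (solvation model based on density) continuum model of toluene in place of the gas phase raises the barrier, counted from the separated molecules, by 2.6 kcal/mol.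

Where the step leads remains to be said. The two sides differ by a reaction energy of -29.9 kcal/mol at ωB97M-V/def2-TZVP//B3LYP-D3(BJ)/def2-SVP in the gas phase, in electronic energy, between the separate, relaxed molecules of the two sides. The blind forecast of -25.0 kcal/mol for the reaction energy in electronic energy between the separate, relaxed molecules of the two sides at ωB97M-V/def2-TZVP//B3LYP-D3(BJ)/def2-SVP in the gas phase was 4.9 kcal/mol too high. The path itself has a reaction energy of -22.6 kcal/mol at ωB97M-V/def2-TZVP//B3LYP-D3(BJ)/def2-SVP in the gas phase, in electronic energy, between the minima at the two ends of the path. The same path also shows a reaction energy of -14.7 kcal/mol at B3LYP-D3(BJ)/def2-SVP in the gas phase, in electronic energy, between the minima at the two ends of the path.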